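A: How high is the barrier of this step? Here it is as drawn: `CN1C(NC(N(C[CH:3]=[CH2:1])c2[c:7]cc(C)cn2)=O)=NC(C1)=O>>C(N1c2[c:7]([C@@H:3]([CH2:1])C1)cc(cn2)C)(=O)NC1N(C)CC(=O)N=1`

B: Read it off the structures for me. Where is the radical in the reactant?

A: On C7, a carbon of the six-membered ring with one nitrogen. C7 bears no hydrogen. Its neighbour in that ring bears the nitrogen that carries the allyl group and a carbonyl group.

B: And which carbon of the allyl double bond does C7 bond to?

A: To C3, the inner one. C3 bears one hydrogen and the methylene group on nitrogen, while C1 is the terminal carbon. The new bond C3-C7 forms, C1-C3 becomes a single bond, and the product has its radical on C1.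

B: So what kind of step do we have?

A: As drawn, the step is an attack of an aryl radical on an allyl group that closes a five-membered ring.

B: How long are the two bonds at the saddle point?

A: The computation gives C3-C7 at 2.33 Å in the transition state, beside a C1-C3 separation of 1.34 Å in the transition state.

B: What are the reference values for these two bonds?

A: The double bond of the reactant shows C1-C3 measuring 1.32 Å at the start of the path. The new ring carries C3-C7 of length 1.51 Å at the path's end, alongside C1-C3 at 1.48 Å at the path's end.

B: Then the energies. How high is it?

A: The measure is gas-phase free energy (298 K and 1 atm, low modes after Grimme), from the starting minimum. The neural network potential OrbMol v2 produced the structures and energies. This step has a 1.9 kcal/mol barrier. The path was followed from a single starting conformer.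

B: And the balance of the whole step?

A: The calculation puts it at a -35.7 kcal/mol reaction energy from the first minimum to the last. The potential mimics ωB97M-V/def2-TZVPD.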